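Let us put on the board what the forecaster could see, and what not. It had the two drawn structures, the list of bonds that change, the method and the medium; it had no energy, no length and no bond order from the calculation. The reactant is `CC[C@H:1]([C:9]#[CH:8])[O:6][CH:3]=[CH2:5]`, the product `CC[CH:1]=[C:9]=[CH:8][CH2:5][CH:3]=[O:6]`. We trace the chain with the marker: C5, C3, O6, C1, C9, C8. C1 carries the ethyl group and the ethynyl group, and O6 ties it to the vinyl group. C5-C8 forms and O6-C1 breaks. Between them C3-O6 rises to a double bond, C1-C9 rises to a double bond, C5-C3 drops to a single bond, and the triple bond of the alkyne ends as one double bond of the allene, whose middle carbon is C9.

Now the reasoning from the structures alone. The forecaster pictured a single cyclic transition state with no charged intermediate. It reasoned that the ethyl group on the secondary carbon would steady the partial positive character that develops as the bond to oxygen stretches, and that the lone pairs of oxygen would help to loosen that bond, so the barrier should come down somewhat from a bare parent. Against this, the forecaster argued that the linear alkyne end would have to bend toward the vinyl end, which should push the barrier back up. Its value for the barrier was expected to balance these two pulls. For the geometry, the forecaster thought that the breaking bond to oxygen would already be stretched while the new carbon-carbon bond would still be long. The forecaster judged that both bonds would stand about midway in their change, so the transition state should be central despite the energy that the reaction was expected to release.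

So much for the marker; now we turn to the optimised saddle point, where the reacting atoms form a ring of six. We begin with the new carbon-carbon contact, for which the calculation finds a C5-C8 distance of 2.23 Å at the transition state. The forecast of 2.25 Å for C5-C8 was 0.02 Å too long, which counts as a hit. At the far end the same pair of atoms settles at a C5-C8 distance of 1.51 Å at the product end of the path. Next we look at the bond to oxygen, which sets out from an O6-C1 distance of 1.43 Å at the reactant end of the path. In the optimised structure it stands at an O6-C1 distance of 1.79 Å at the transition state. About this second length: the forecast of 1.92 Å for O6-C1 was 0.13 Å too long, which counts as a hit.

Then the height of the climb, and for that we need a convention: energies are given in free energy (low modes after Grimme, 1 M) at M06-2X/def2-TZVP//B3LYP-D3(BJ)/def2-SVP in the gas phase, unless something else is named, and a barrier is counted from the reactant at its lowest located minimum. For this rearrangement we write on the board a 31.0 kcal/mol barrier in free energy (low modes after Grimme, 1 M) above the reactant at its lowest located minimum at M06-2X/def2-TZVP//B3LYP-D3(BJ)/def2-SVP in the gas phase. The blind forecast of 29.5 kcal/mol for the barrier in free energy (low modes after Grimme, 1 M) above the reactant at its lowest located minimum at M06-2X/def2-TZVP//B3LYP-D3(BJ)/def2-SVP in the gas phase was 1.5 kcal/mol too low, which counts as a hit. Across the whole step the calculation gives a reaction energy of -18.7 kcal/mol in free energy (low modes after Grimme, 1 M) between the separate, relaxed molecules of the two sides at M06-2X/def2-TZVP//B3LYP-D3(BJ)/def2-SVP in the gas phase.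

What remains is where on the path the saddle point lies. One note for the corner of the board: bond orders are Wiberg bond orders in the IAO basis and charges are IAO charges, at B3LYP-D3(BJ)/def2-SVP. The two bonds that are made and broken appear as C5-C8 with a bond order of 0.32 at the transition state and O6-C1 with a bond order of 0.52. Around the rest of the ring we read C3-O6 with a bond order of 1.33, C1-C9 with a bond order of 1.30 and C5-C3 with a bond order of 1.54, and the former triple bond shows up as C9-C8 with a bond order of 2.48. Counted as progress, C5-C8 has made 32% of its change in bond order, and O6-C1 has made 44% of its change in bond order. For the pair, the two forming and breaking bonds have made 38% of their change in bond order on average. As to the course of the path, along the path the bonds change in one stage, with a synchronicity of 0.83 at the transition state. On the position of the saddle point, the blind forecast that the transition state would be central does not hold: this is an early transition state.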